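The bonds to be made and broken are read from the drawn reaction: `O=[C:6]=[CH:2]/[CH:9]=[C:4](/c1cc(F)cc(F)c1)[CH:5]=[CH2:3]>>O=[C:6]1[CH2:3][CH:5]=[C:4](c2cc(F)cc(F)c2)[CH:9]=[CH:2]1`. As drawn, from left to right, this step is a six-electron ring closure of a dienylketene to a cyclohexa-2,4-dienone. One new bond is needed, C6-C3, and no bond breaks outright. The reactant is an open chain of six carbon atoms: C6 is the central carbon of the ketene group, doubly bonded to oxygen and to C2; C2 is singly bonded to C9; C9 is doubly bonded to C4; C4 is singly bonded to C5; and C5 is doubly bonded to the methylene end C3. C2, C9 and C5 each carry one hydrogen atom, and C3 carries two. C4 carries an aryl group, a phenyl ring with a fluorine atom at each of the two positions meta to its bond to C4. Across the double bond between C9 and C4, C2 and C5 stand cis, and the aryl group stands trans to C2. The new bond joins the two ends of the chain and closes a six-membered ring of C6, C3, C5, C4, C9 and C2. C6-C2 drops to a single bond, C9-C4 drops to a single bond, and C5-C3 drops to a single bond. C2-C9 rises to a double bond, and C4-C5 rises to a double bond. In the product, C6 is a ketone carbonyl carbon with C2 and C3 as its ring neighbours, and C3 is a ring methylene group. Every structure stays as optimised in the gas phase; a solvent model changes the energy alone; the zero of every barrier is the minimum at the reactant end of the path; the barriers told here are electronic energies, all at B3LYP-D3(BJ)/def2-SVP. This step has a barrier of 6.9 kcal/mol in the gas phase and one of 6.4 kcal/mol in a conductor-like polarizable continuum model of acetonitrile, and the shift is -0.5 kcal/mol. Among the steps counted for the class, 67 in all, a median shift of -0.4 kcal/mol is found, and a span of -0.5 kcal/mol to -0.1 kcal/mol for eight of ten; this step, itself counted, lies at the lower edge of that span. Turning to a further step of this class, the class's rule gives that step's barrier in the conductor-like model of acetonitrile as the one in the gas phase less 0.4 kcal/mol; the margin on that is 0.3 kcal/mol (so far does the span reach from its median); the margin speaks of the shift alone and leaves open whether the continuum model is right; more than half of the median shift is margin here (0.3 kcal/mol of 0.4 kcal/mol): the direction carries to a further step, the size much less so. Carried out on this step, the rule gives 6.9 kcal/mol less 0.4 kcal/mol, that is 6.5 kcal/mol, and the calculation in the conductor-like model of acetonitrile has 6.4 kcal/mol, so that 0.1 kcal/mol lies between the two, inside the margin; without the 0.4 kcal/mol of the rule the gap is 0.5 kcal/mol.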